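Groups at the reacting atoms, read off `O=c1o[cH:7][c:1](Cl)[cH:2][cH:6]1.CS[C:5]#[CH:3]>>CS[C:5]1=[CH:3][C@@H:7]2OC(=O)[C@H:6]1[CH:2]=[C:1]2Cl`: a chlorine on C1, right next to the reacting C7, and a methylthio group on the reacting C5.

The step drawn here, read from left to right, is a Diels-Alder reaction of a 2-pyrone with an alkyne.

The pyrone is a six-membered ring of five carbons and one oxygen. Walk from the ring oxygen: C7, C1, C2, C6, then the carbonyl carbon, which closes back onto that oxygen. The reacting atoms in this ring are C7, with one hydrogen and a bond to the ring oxygen, and C6, with one hydrogen and a bond to the carbonyl carbon. The alkyne is C5 and C3 joined by a triple bond, with sulfur on C5 and a hydrogen on C3. The product side is one bicyclic molecule. C6-C5 is a new bond, and C7-C3 is a new bond. No bond between labelled atoms is lost. Write the pyrone with alternating bonds, and C1-C7 and C6-C2 are its double bonds. C1-C7 drops to a single bond. C6-C2 drops to a single bond. C2-C1 rises to a double bond. C5-C3, triple in the alkyne, is drawn double in the product. C6 and C7 are the bridgehead atoms, each with one hydrogen, linked through C5 and C3, through C2 and C1, and through the ester group.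

By reaction energy is meant the difference between the separate, relaxed molecules of the two sides; one set of geometries, optimised at B3LYP-D3(BJ)/def2-SVP, serves both levels; all energies are electronic energies in the gas phase.

At B3LYP/def2-SVP this step's reaction energy is -34.5 kcal/mol; at B3LYP-D3(BJ)/def2-SVP it is -43.4 kcal/mol; that is a shift of -8.9 kcal/mol.

Within the class, over 389 counted steps, the shift has a median of -9.0 kcal/mol, eight of ten from -10.6 kcal/mol to -7.8 kcal/mol; among those counted, this step lies inside that span.

On a further step of the class, the estimate of the reaction energy at B3LYP-D3(BJ)/def2-SVP is the value at B3LYP/def2-SVP less 9.0 kcal/mol, usually to within 1.6 kcal/mol, as far as that span reaches from the median; such a margin covers the move from one level to the other and says nothing of the error left at the second.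

For this step the rule yields -34.5 kcal/mol less 9.0 kcal/mol, that is -43.5 kcal/mol; at B3LYP-D3(BJ)/def2-SVP the calculation gives -43.4 kcal/mol, a gap of 0.1 kcal/mol, inside the margin.

How often such an estimate holds was counted on some computed cases of the class; for further cases it may hold less often.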